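Which bonds have to change when these two molecules combine in `CC[C:7](=[C:8]=[O:9])[C:6](C)=[O:10].C1C[C:5](=[O:4])C1>>CC[C:7]1=[C:6](C)[O:10][C:5]2(CCC2)[O:4][C:8]1=[O:9]`?

Two bonds have to be made, O10-C5 and C8-O4, and three drawn double bonds have to give up their double character. As drawn, from left to right, this step is a [4+2] cycloaddition of an alpha-oxoketene with a carbonyl compound to a 1,3-dioxin-4-one.

Take the molecules in turn. In the alpha-oxoketene `CC[C:7](=[C:8]=[O:9])[C:6](C)=[O:10]`, C7 is double-bonded to C8, and C8 is double-bonded to O9. C7 also bears an ethyl group and the acetyl carbon C6, which carries a methyl group and the carbonyl oxygen O10. The carbonyl compound `[O:4]=[C:5]1CCC1` is cyclobutanone: C5 holds O4 by a double bond and stands in a four-membered ring with three methylene carbons.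

The product `CC[C:7]1=[C:6](C)[O:10][C:5]2(CCC2)[O:4][C:8]1=[O:9]` is a spiro compound, in which a six-membered ring with two oxygens shares one carbon with a four-membered ring. O10-C6, C7-C8 and C5-O4 each drops to a single bond, and C6-C7 rises to a double bond. That double bond has the methyl group on C6 and the ethyl group on C7. C5 now bears O10, O4 and its two methylene neighbours in the small ring. C8 now bears O4, C7 and the carbonyl oxygen O9.

The two levels differ in how the energy is computed, not in the structures: the geometries are those of B3LYP-D3(BJ)/def2-SVP; the comparison is of electronic energies in the gas phase; a reaction energy is the difference between the separate, relaxed molecules of the two sides. From B3LYP/def2-SVP to B3LYP-D3(BJ)/def2-SVP this step's reaction energy goes from -23.8 kcal/mol to -30.6 kcal/mol; the shift is -6.8 kcal/mol. In this class, with 473 steps counted, the shift has its median at -6.1 kcal/mol; -7.6 kcal/mol to -4.3 kcal/mol holds eight of ten; this step, one of those counted, lies inside that span. Given a further step of the class, take 6.1 kcal/mol off the value at B3LYP/def2-SVP, and the result estimates that step's reaction energy at B3LYP-D3(BJ)/def2-SVP; 1.8 kcal/mol is the margin (how far that span reaches from its median); what the margin covers is the shift's spread among the counted steps, not the error of either level. This step by the rule: -23.8 kcal/mol less 6.1 kcal/mol comes to -29.9 kcal/mol; at B3LYP-D3(BJ)/def2-SVP the calculation gives -30.6 kcal/mol; the difference, 0.7 kcal/mol, is inside the margin.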